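Which bonds have to go, and which have to come, in `[H]/N=C(/C)[C:6]1=[C:11](N)[O:8][CH2:2]1>>[O:8]=[CH2:2].[H]/N=C(/C)[C:6]#[C:11]N`? This is the first reaction. The reactant is one molecule. It holds a four-membered ring made of three carbons and one oxygen. What sits where on that ring? C2 is a methylene carbon, bonded to O8 on one side and to C6 on the other. C6 is doubly bonded to C11, and C11 is bonded to O8. C11 carries an amino group. C6 carries an imine carbon, which bears a methyl group and is doubly bonded to a nitrogen with one hydrogen. Two bonds break: C2-C6 breaks, and C11-O8 breaks. What happens to the other two ring bonds? C2-O8 rises to a double bond. C11-C6 rises from a double bond to a triple bond. At the end there are two molecules where there was one. One is formaldehyde, made of C2 and O8. The other is an open chain in which the amino group, the triple bond and the methyl-bearing imine stand in a row. The amino group and the imine group come through unchanged.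

And what changes in `[H]/N=C/[N:4]=[N:9]/[H].C[N:1](C)[CH3:5]>>[H]/N=C/[N:4]([NH:9][N:1](C)C)[CH3:5]`? This is the second reaction, and two molecules stand on its left side. One is trimethylamine: N1 with three methyl groups, of which C5 is the labelled one. The other is a short chain. It runs from an imine nitrogen with its hydrogen to a carbon bearing one hydrogen, then to N4, which is doubly bonded to N9, and N9 bears a hydrogen. Two bonds form: C5-N4 forms, and N1-N9 forms. One bond breaks: C5-N1 breaks. N4-N9 drops to a single bond. Read in words, the methyl group C5 leaves N1 and arrives on N4, while N1 keeps its two other methyl groups and attaches to N9. The product is one molecule with three nitrogens in a row, N4, N9 and N1. The imine end of the chain is untouched.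

Where are the two alike, going by the drawings alone? In each, four labelled atoms change their bonding, and at the transition state the reacting atoms form a ring of four. Each also carries an imine group, with hydrogen on its nitrogen, that takes no part. Where are they unlike? The labelled atoms of the first reaction are three carbons and an oxygen. Those of the second reaction are three nitrogens and a carbon. The first reaction opens a ring that is drawn in its reactant, and it ends with two molecules. The second reaction has no ring in any drawn molecule, and it ends with one molecule. There is much in the drawings that differs.

What has to be known next is a count of what goes in: the second reaction starts from two molecules, the first reaction from one; in neither is a hydrogen among the atoms whose bonds form or break.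

With which method are the energies obtained, and from where is each barrier counted? The level is ωB97M-V/def2-TZVP on geometries from B3LYP-D3(BJ)/def2-SVP in the gas phase throughout; the first reaction's barriers are counted from the minimum at the reactant end of the path, the second's from the separated molecules. And where do the terms beyond the electronic energy come from? Zero-point and thermal terms come from the frequencies at B3LYP-D3(BJ)/def2-SVP, at 298.15 K. Next come the barriers.

The first reaction's barrier in kcal/mol: electronic energy 65.7; with zero-point energy 62.1; enthalpy 62.5; free energy (harmonic, 1 atm) 61.4; free energy (low modes after Grimme, 1 M) 61.5. The second reaction's barrier in kcal/mol: electronic energy 65.2; with zero-point energy 66.4; enthalpy 65.7; free energy (harmonic, 1 atm) 78.3; free energy (low modes after Grimme, 1 M) 76.5.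

What does the step from enthalpy to free energy do in each reaction? The computed frequencies answer that going from enthalpy to free energy (harmonic, 1 atm) moves the second reaction's barrier by +12.6 kcal/mol and the first reaction's by -1.1 kcal/mol: the second reaction's step is the higher by 13.7 kcal/mol. Where does each step lie among computed reactions with the same count of starting molecules? Set beside other computed reactions, the first reaction's step from enthalpy to free energy, -1.1 kcal/mol, lies below the first tenth of the 6,951 computed reactions from one molecule: median +0.4 kcal/mol, first and last tenth -0.7 kcal/mol and +1.7 kcal/mol. +12.6 kcal/mol is the second reaction's step from enthalpy to free energy; the 1,302 computed reactions from two molecules have a median of +12.4 kcal/mol, with the first tenth at +10.4 kcal/mol and the last at +14.0 kcal/mol: it lies between the two tenths.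

The fifth kind of energy is given at another standard state; what does that move do to a barrier? Moving the standard state from 1 atm to 1 M lowers the free-energy barrier by 1.9 kcal/mol at 298.15 K (RT ln 24.46) where two molecules become one saddle point, as in the second reaction, and leaves it as it is where one species goes in, as in the first reaction.

Next come the two barriers side by side. In the calculation, in electronic energy the two barriers lie within 1.0 kcal/mol of each other; in free energy (low modes after Grimme, 1 M) the second reaction's is the higher by 15.0 kcal/mol. What do other pairs of this kind show? As in 100 of 100 pairs of this kind, the reaction from two molecules has the higher step from enthalpy to free energy. At the saddle point the two partners are one structure: what were free motions of two whole molecules are vibrations of one; that costs entropy, and so free energy at 298.15 K.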